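What sits on the reacting atoms of `COC[C:9](COC/[CH:7]=[CH:2]/[CH:8]=[CH2:1])=[CH2:4]>>COC[C@:9]12COC[C@H:7]1[CH:2]=[CH:8][CH2:1][CH2:4]2`? C9 carries a methoxymethyl group and a chain of methylene, oxygen and methylene that runs to C7, and it is doubly bonded to the methylene end C4. C7 bears one hydrogen and that same chain, C2 and C8 each bear one hydrogen, and C1 is a second methylene end.

The step drawn here, read from left to right, is an intramolecular Diels-Alder reaction.

What is each molecule? The reactant `[CH2:1]=[CH:8]/[CH:2]=[CH:7]/COC[C:9](=[CH2:4])COC` is an open chain with two ether oxygens and three carbon-carbon double bonds: C2-C7, C1-C8 and C4-C9. The product `COC[C@@]12CCC=C[C@@H]1COC2` is bicyclic, with two ether oxygens and one carbon-carbon double bond.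

Which bonds are new, and what becomes of the old ones? Two bonds form, C1-C4 and C7-C9. C2-C7, C1-C8 and C4-C9 each drop to a single bond, and C8-C2 rises to a double bond.

What do the new bonds close? C7, C2, C8, C1, C4 and C9 make up the carbocycle, and the oxygen chain closes the other ring through C7-C9. The product has one six-membered ring and one five-membered ring, and C7-C9 is the bond they share. C9 now has four carbon neighbours, and C7 has three carbon neighbours and one hydrogen.

Only the level of the energy changes: the geometries are those of B3LYP-D3(BJ)/def2-SVP; the comparison is of electronic energies in the gas phase; reaction energies are differences between the reactant and the product, each at its lowest located minimum. This step's reaction energy is -37.0 kcal/mol at M06-2X/def2-TZVP and -40.2 kcal/mol at ωB97M-V/def2-TZVP; the shift is -3.2 kcal/mol. For this class (360 counted steps), the same change of level shifts the reaction energy by -3.2 kcal/mol in the median, by -4.0 kcal/mol to -2.5 kcal/mol in eight of ten; this step is among those counted and lies inside that span. With a further step of this class in hand, the reaction energy at ωB97M-V/def2-TZVP is estimated as the one at M06-2X/def2-TZVP less 3.2 kcal/mol, usually to within 0.8 kcal/mol, as far as that span reaches from the median; it is the shift's spread that the margin measures: how near either level comes to the true value is another matter. On this step -37.0 kcal/mol less 3.2 kcal/mol gives -40.2 kcal/mol, which is the value computed at ωB97M-V/def2-TZVP to the tenth.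

How often such an estimate holds was counted on some computed cases of the class; for further cases it may hold less often.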